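As drawn, one reactant, `CC[C:5](=[C:10]=[O:2])[C:8](C)=[O:6]`, has an ethyl group and an acetyl group on C5, with C8 as the acetyl carbon and O6 as its oxygen, and C5 is doubly bonded to C10, which is doubly bonded in turn to O2. The other reactant, `CS(=O)(=O)/[N:9]=[CH:7]/C`, has a methanesulfonyl group on N9, and N9 is doubly bonded to C7, which carries a methyl group and one hydrogen. The product side is the single molecule `CC[C:5]1=[C:8](C)[O:6][C@@H:7](C)[N:9](S(C)(=O)=O)[C:10]1=[O:2]`.

As drawn, from left to right, this step is a [4+2] cycloaddition of an alpha-oxoketene with an imine to a 2,3-dihydro-1,3-oxazin-4-one.

Two bonds form: the new bond O6-C7 links the acetyl oxygen to the imine carbon, and the new bond C10-N9 links the ketene carbon to the imine nitrogen. Every pair of atoms bonded on the reactant side stays bonded on the product side, and what is gone is one bond from each of three double bonds. C5-C10 drops to a single bond, O6-C8 drops to a single bond, and C7-N9 drops to a single bond. C8-C5 rises to a double bond. The product has a six-membered ring made of C5, C8, O6, C7, N9 and C10. In that ring C7 carries hydrogen, a methyl group, O6 and N9, four different substituents, and it is drawn with one defined configuration. N9 carries the methanesulfonyl group beside C7 and C10, and C10 stands between N9 and C5 as a ring carbonyl carbon with O2.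

Each reaction energy is taken between the separate, relaxed molecules of the two sides; only the level of the energy changes: the geometries are those of B3LYP-D3(BJ)/def2-SVP; all energies are electronic energies in the gas phase. At B3LYP-D3(BJ)/def2-SVP this step's reaction energy is -39.8 kcal/mol; at B3LYP-D3(BJ)/def2-TZVP it is -28.0 kcal/mol, a shift of +11.8 kcal/mol. Within the class, over 40 counted steps, shifts run from +8.6 kcal/mol to +12.3 kcal/mol in eight cases of ten, with a median of +11.1 kcal/mol; among those counted, this step lies inside that span. For a further step in this class, the estimate of the reaction energy at B3LYP-D3(BJ)/def2-TZVP is the value at B3LYP-D3(BJ)/def2-SVP plus 11.1 kcal/mol, usually to within 2.5 kcal/mol (how far the span above reaches from its median); such a margin covers the move from one level to the other and says nothing of the error left at the second. Applied to this step, the rule turns -39.8 kcal/mol into -28.7 kcal/mol (plus 11.1 kcal/mol); at B3LYP-D3(BJ)/def2-TZVP the calculation gives -28.0 kcal/mol; the difference, 0.7 kcal/mol, is inside the margin.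

How often such an estimate holds was counted on some computed cases of the class; for further cases it may hold less often.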